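Student: I have an amine borane and an aldehyde in front of me, so what do I look at, and how do I follow the reaction from one side to the other?

Tutor: Begin with the bonds that have to be made and broken in the reaction `C1CC([NH2+:3][BH3-:1])C1.COC[CH:7]=[O:8]>>C1CC([NH:3][BH2:1])C1.COC[CH2:7][OH:8]`. H3-O8 and H1-C7 are the two bonds that form; H3-N3 and B1-H1 are the two that break.

As drawn, from left to right, this step is a transfer of two hydrogens from an amine borane to a carbonyl group.

Now read the left side atom by atom. In `[BH3-:1][NH2+:3]C1CCC1`, H3 is bonded to N3, H1 is bonded to B1, and N3 and B1 are bonded to each other. N3 bears the formal positive charge and B1 bears the formal negative charge. The molecule `[BH3-:1][NH2+:3]C1CCC1` also carries a four-membered carbon ring. In `COC[CH:7]=[O:8]`, C7 is double-bonded to O8, and C7 also holds one hydrogen and a methylene carbon that bears a methoxy group. Both named hydrogens cross from one molecule to the other, so the drawing gives each a new partner: H3 goes to O8, and H1 goes to C7. On the right side, C7-O8 drops to a single bond, which makes `COCCO` an alcohol with its methoxy group still in place. The molecule `[BH2:1][NH:3]C1CCC1` keeps its four-membered ring, and N3 and B1 are drawn neutral there.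

For the numbers that come now, here the level is B3LYP-D3(BJ)/def2-SVP in the gas phase, energies are told in electronic energy and a barrier is measured from the complex of the two partners, save where something else is named. Alongside that, by bond order is meant the Wiberg bond order in the IAO basis, by charge the IAO charge.

Look at H3 with its neighbours N3 and O8, and at H1 with its neighbours B1 and C7. 2% of the way along the stretch of the path in which the bonds change, the electronic energy at B3LYP-D3(BJ)/def2-SVP in the gas phase lies 4.6 kcal/mol above the complex of the two partners; H3-O8 measures 1.72 Å (bond order 0.09), H1-C7 measures 2.03 Å (0.07), H3-N3 measures 1.04 Å (0.81), B1-H1 measures 1.23 Å (0.89).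

Where does the transition state lie? The transition state is reached at 42% of the stretch of the path in which the bonds change.

How high does the path climb at that point? The calculation finds a barrier of 10.8 kcal/mol above the complex of the two partners, in electronic energy at B3LYP-D3(BJ)/def2-SVP in the gas phase. Beside it stands a barrier of 14.7 kcal/mol above the complex of the two partners, in electronic energy at ωB97M-V/def2-TZVP//B3LYP-D3(BJ)/def2-SVP in the gas phase.

How far have H3-O8, H1-C7, H3-N3 and B1-H1 come at the transition state? The four forming and breaking bonds have made 38% of their change in bond order at the transition state, on average: by that measure (under 40% early, over 60% late) it is early; where it lies on the way, in per cent of the stretch, is another measure. Along the path the bonds change in one stage.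

Then look again at H3 with N3 and O8, and at H1 with B1 and C7. 98% of the way along the stretch of the path in which the bonds change, the electronic energy at B3LYP-D3(BJ)/def2-SVP in the gas phase lies 10.2 kcal/mol below the complex of the two partners; H3-O8 measures 0.97 Å (bond order 0.80), H1-C7 measures 1.11 Å (0.89), H3-N3 measures 1.87 Å (0.08), B1-H1 measures 2.02 Å (0.05).

Note that the point at 98% of that stretch is not the path's end: its energy stands 4.6 kcal/mol above the minimum at the product end of the path. The step comes out with a -14.8 kcal/mol reaction energy between the minima at the two ends of the path, in electronic energy at B3LYP-D3(BJ)/def2-SVP in the gas phase.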